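In `C[C:6](=[O:9])[N-:5][N+:3]#[C:8]C(F)(F)F` a methyl group sits on C6, the carbon that carries the double bond to O9, and a trifluoromethyl group sits on C8, the carbon joined to N3 by a triple bond. N5 stands next to C6 and carries a formal negative charge; N3 stands next to C8 and carries a formal positive charge. Neither nitrogen bears a further substituent, and O9 is bonded to C6 alone. The product is `C[c:6]1[o:9][c:8](C(F)(F)F)[n:3][n:5]1`, with the methyl group again on C6 and the trifluoromethyl group again on C8. The step drawn here, read from left to right, is a ring closure of an N-acyl nitrile imine to a 1,3,4-oxadiazole.

One molecule goes in and one comes out, and every atom of the reactant is found in the product. The reacting atoms form an open chain that runs from O9 through C6, N5 and N3 to C8, with O9 and C8 as its two ends. The new bond C8-O9 forms between those ends. One bond forms in this step, and none breaks. The product holds a ring of five atoms: C6, O9, C8, N3 and N5. The other bonds of that ring are present in the reactant already, and three of them are drawn differently on the two sides. C6-O9 drops to a single bond. N5-C6 rises to a double bond. C8-N3 drops to a double bond. The two nitrogen atoms are bonded to each other in both structures. C8 has two neighbours in the reactant, N3 and the carbon of the trifluoromethyl group, and gains O9 as a third in the product. O9 goes from one neighbour to two, C6 and C8. The formal charges on N5 and N3 are absent from the product as drawn, which carries none. The three fluorine atoms stay on their carbon, and the methyl group keeps its three hydrogen atoms.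

Counted from the minimum at the reactant end of the path, the energies are electronic, at B3LYP-D3(BJ)/def2-SVP in the gas phase; how far a bond has come is measured by the share made of its change in Wiberg bond order from end to end of the path. The step has a barrier of 8.4 kcal/mol and a reaction energy of -36.9 kcal/mol. The saddle point in numbers: C8-O9 2.30 Å (bond order 0.24). The 44 steps of its class, computed alike, have a median of 16% for how far the forming bond has come at the saddle point, and eight of ten lie between 16% and 17%; here it is 17%: this step lies at the upper edge of that span, within a point of its end. Of these steps the half with a reaction energy of -31.9 kcal/mol or under has its saddle points at a median of 16%, the other half at 17%: within a point of each other: in this class the two halves do not part; this step is of the more downhill half. Three classes computed alike, in the order of their median reaction energies, each with that median and with the median of how far the bonds have come at its saddle points: this step's class, 44 steps: -31.9 kcal/mol, 16%; a Diels-Alder reaction of an azine with an alkene, 219 steps: -6.8 kcal/mol, 42%; a Cope rearrangement, 509 steps: -2.0 kcal/mol, 49%. Eight of ten or more of the steps of this step's class keep within one point of its median; allow for as much on a next step of the class. This step's reaction energy is better taken from ωB97M-V/def2-TZVP, which on the same geometries gives -47.9 kcal/mol. At ωB97M-V/def2-TZVP the median reaction energy for this step's class would be about -41 kcal/mol in place of -31.9 kcal/mol. At ωB97M-V/def2-TZVP the median reaction energy for the Diels-Alder reaction of an azine with an alkene would be about -13 kcal/mol in place of -6.8 kcal/mol.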